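Look at the two drawn molecules and start with what sits on the atoms that react. In `[CH2:2]=[C:6](C)NC(C)=O` the double bond runs from C6 to C2. C2 is a methylene end, and C6 carries two groups: a methyl group and the nitrogen of an acetamide group. Now the ring, `[cH:1]1[cH:5][n:7][n:8][cH:9][n:4]1`. What do you find there? Six ring atoms: three carbons with one hydrogen each, and three nitrogens. Go round it: C1, C5, N7, N8, C9, N4, and back to C1. C5 has C1 on one side and N7 on the other, and C9 stands between two nitrogens, N8 and N4.

Which atoms join up? Read the product, `CC(=O)N[C@@:6]1(C)[CH2:2][C@@H:9]2[N:4]=[CH:1][C@H:5]1[N:7]=[N:8]2`. Two bonds form, C5-C6 and C9-C2, so the methylene end sits on C9 and the carbon with the amide nitrogen sits on C5. C5 and C9 are now linked by three bridges: C1 and N4, N7 and N8, C6 and C2. N7-N8 rises to a double bond, and so does C1-N4. C6-C2 drops to a single bond, and C5-N7, N8-C9, C1-C5 and C9-N4 each drop to a single bond as well.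

As drawn, from left to right, this step is a Diels-Alder reaction of an azine with an alkene.

The saddle point of this step and the minima on both sides were optimised at B3LYP-D3(BJ)/def2-SVP, and every other level here is a single point on those geometries. So what happens to the barrier when you change the level and keep the geometries? And what happens to the reaction energy? One convention comes before any energy: barriers are counted from the separated molecules; unless something else is named they are given in electronic energy, in the gas phase, at B3LYP-D3(BJ)/def2-SVP.

Start with the shifts. What does the step to the next level do? Going from B3LYP-D3(BJ)/def2-SVP to M06-2X/6-31G(d)//B3LYP-D3(BJ)/def2-SVP, in electronic energy in the gas phase, moves the barrier, counted from the separated molecules, by 0.4 kcal/mol, which counts as about the same. Now comes the same change of functional with a larger basis set: going from B3LYP-D3(BJ)/def2-SVP to M06-2X/def2-TZVP//B3LYP-D3(BJ)/def2-SVP, in electronic energy in the gas phase, raises the barrier, counted from the separated molecules, by 4.7 kcal/mol. Then comes another functional, again with that larger basis set: going from B3LYP-D3(BJ)/def2-SVP to ωB97M-V/def2-TZVP//B3LYP-D3(BJ)/def2-SVP, in electronic energy in the gas phase, raises the barrier, counted from the separated molecules, by 4.5 kcal/mol.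

And the barriers themselves? Take them in the same order, with the geometry's own level at the head: the barrier in electronic energy above the separated molecules in the gas phase, always with the saddle point and the minima on both sides as optimised at B3LYP-D3(BJ)/def2-SVP, comes to 14.0 kcal/mol at B3LYP-D3(BJ)/def2-SVP, 14.4 kcal/mol at M06-2X/6-31G(d), 18.7 kcal/mol at M06-2X/def2-TZVP and 18.5 kcal/mol at ωB97M-V/def2-TZVP.

Now turn to the other end of the step, the product against the two reactants. For the geometry's own level the calculation arrives at a reaction energy in electronic energy between the separate, relaxed molecules of the two sides at B3LYP-D3(BJ)/def2-SVP in the gas phase that comes to -12.0 kcal/mol. The single points begin with a reaction energy in electronic energy between the separate, relaxed molecules of the two sides at M06-2X/6-31G(d)//B3LYP-D3(BJ)/def2-SVP in the gas phase that comes to -19.1 kcal/mol. Next you meet a reaction energy in electronic energy between the separate, relaxed molecules of the two sides at M06-2X/def2-TZVP//B3LYP-D3(BJ)/def2-SVP in the gas phase that comes to -13.6 kcal/mol. The series closes with a reaction energy in electronic energy between the separate, relaxed molecules of the two sides at ωB97M-V/def2-TZVP//B3LYP-D3(BJ)/def2-SVP in the gas phase that comes to -17.3 kcal/mol.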